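Two bonds have to break in `O=[c:4]1[o:6][c:7](C2CCC2)[n:8][s:2]1>>O=[C:4]=[O:6].C1CC([C:7]#[N+:8][S-:2])C1`: C7-O6 and S2-C4. Nothing new joins two atoms that were apart on the left; the ring comes open in two places.

The step drawn here, read from left to right, is a loss of carbon dioxide from a 1,3,4-oxathiazol-2-one to a nitrile sulfide.

Let us read the left side slowly. The reactant is a five-membered ring. Going round it we meet S2, C4, O6, C7 and N8, and N8 closes back onto S2. C4 carries the exocyclic oxygen, and C7 carries the cyclobutyl group, which stays untouched from left to right. On the right, C4 is drawn with double bonds to both of its oxygens, so C4-O6 rises to a double bond. C7 and N8 are joined by a triple bond, N8 bears a plus charge, S2 bears a minus charge, and S2 remains attached to N8.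

So what do we want to know? How high is the saddle point between these two sides? From which point do we count it? How far does the number move when we change the level of theory on the same geometries? And how far does it move when a continuum surrounds the molecule?

Before we write an energy on the board, we fix the terms: the level is ωB97M-V/def2-TZVP//B3LYP-D3(BJ)/def2-SVP in the gas phase and the energies are given in electronic energy, unless something else is named; a barrier is counted from the reactant at its lowest located minimum. For this step the calculation reaches a barrier in electronic energy above the reactant at its lowest located minimum at ωB97M-V/def2-TZVP//B3LYP-D3(BJ)/def2-SVP in the gas phase that comes to 39.1 kcal/mol.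

Where does the count start? The path has a minimum of its own at the reactant end, and that gives us a second starting point. From that minimum we write down a barrier in electronic energy above the minimum at the reactant end of the path at ωB97M-V/def2-TZVP//B3LYP-D3(BJ)/def2-SVP in the gas phase that comes to 39.0 kcal/mol.

Now we leave the geometries alone and change only the way the energy is evaluated. The barrier in electronic energy above the reactant at its lowest located minimum in the gas phase, always with the saddle point and the minima on both sides as optimised at B3LYP-D3(BJ)/def2-SVP, comes to 33.0 kcal/mol at B3LYP-D3(BJ)/def2-SVP, 33.3 kcal/mol at B3LYP/6-31G(d), 39.2 kcal/mol at PBE0-D3(BJ)/def2-TZVP, 38.7 kcal/mol at ωB97X-D/def2-TZVP and 39.1 kcal/mol at ωB97M-V/def2-TZVP.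

Let us hold these against the level that made the geometries. We start on the same saddle point: in electronic energy in the gas phase, the change from B3LYP-D3(BJ)/def2-SVP to B3LYP/6-31G(d)//B3LYP-D3(BJ)/def2-SVP moves the barrier, counted from the reactant at its lowest located minimum, by 0.3 kcal/mol, which counts as about the same. Moving along the board, in electronic energy in the gas phase, the change from B3LYP-D3(BJ)/def2-SVP to PBE0-D3(BJ)/def2-TZVP//B3LYP-D3(BJ)/def2-SVP raises the barrier, counted from the reactant at its lowest located minimum, by 6.2 kcal/mol. Then, in electronic energy in the gas phase, the change from B3LYP-D3(BJ)/def2-SVP to ωB97X-D/def2-TZVP//B3LYP-D3(BJ)/def2-SVP raises the barrier, counted from the reactant at its lowest located minimum, by 5.7 kcal/mol.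

What happens once a continuum surrounds the molecule? Going from the gas phase to a conductor-like polarizable continuum model of toluene at B3LYP-D3(BJ)/def2-SVP, in electronic energy, lowers the barrier, counted from the reactant at its lowest located minimum, by 1.4 kcal/mol, and going from the gas phase to the SMD (solvation model based on density) continuum model of toluene at B3LYP-D3(BJ)/def2-SVP, in electronic energy, lowers the barrier, counted from the reactant at its lowest located minimum, by 1.9 kcal/mol. The same two continuum treatments come next with the other solvent. Going from the gas phase to a conductor-like polarizable continuum model of acetonitrile at B3LYP-D3(BJ)/def2-SVP, in electronic energy, lowers the barrier, counted from the reactant at its lowest located minimum, by 2.7 kcal/mol, and going from the gas phase to the SMD (solvation model based on density) continuum model of acetonitrile at B3LYP-D3(BJ)/def2-SVP, in electronic energy, lowers the barrier, counted from the reactant at its lowest located minimum, by 3.2 kcal/mol.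

Where does the step leave the two fragments on the right? The path ends with a reaction energy of 8.4 kcal/mol in electronic energy between the minima at the two ends of the path at B3LYP-D3(BJ)/def2-SVP in the gas phase. It also ends with a reaction energy of 16.5 kcal/mol in electronic energy between the minima at the two ends of the path at ωB97M-V/def2-TZVP//B3LYP-D3(BJ)/def2-SVP in the gas phase.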